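`CCC[C:6](=[O:9])/[CH:3]=[CH:1]\[O:4][Si:5](C)(C)C`

I start at C6. It carries a propyl chain and a doubly bonded O9. Beside it stands C3, a carbon with one hydrogen, and C3 is double-bonded to C1, which also has one hydrogen. C1 carries O4. O4 carries Si5, and Si5 carries three methyl groups. I write the step down as drawn: `CCC[C:6](=[O:9])/[CH:3]=[CH:1]\[O:4][Si:5](C)(C)C>>CCC/[C:6]([O:9][Si:5](C)(C)C)=[CH:3]/[CH:1]=[O:4]`.

As drawn, from left to right, this step is a 1,5-shift of a silyl group between the two oxygens of a silyl enol ether of a 1,3-dicarbonyl compound.

I read off the bonds. O9-Si5 forms. O4-Si5 breaks. C3-C1 drops to a single bond, and C6-C3 rises to a double bond. O9-C6 drops to a single bond, and C1-O4 rises to a double bond. The old ketone carbon ends up as an alkene carbon bearing the silyloxy group. C1 ends up as an aldehyde carbon.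

How high should the climb be? The forecaster reasoned that silicon would be bound briefly to both oxygens in the transition state. The forecaster thought silicon would accept a fifth partner readily. The forecaster argued that the main cost would be the distortion that brings silicon over the second oxygen, and that part of the silicon-oxygen bond strength would be lost.

What about the balance between the two sides? The forecaster judged that the more substituted alkene should favour the product slightly. It reasoned that the free aldehyde would be a weaker carbonyl than the ketone and would pull the other way. The forecaster expected the two effects to nearly cancel and the step to end slightly downhill.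

I commit to a convention before I touch an energy. Barriers are counted from the reactant at its lowest located minimum; unless something else is named they are given in electronic energy, in the gas phase, at ωB97M-V/def2-TZVP//B3LYP-D3(BJ)/def2-SVP.

Now the saddle point. The calculation gives a barrier of 10.6 kcal/mol in electronic energy above the reactant at its lowest located minimum at ωB97M-V/def2-TZVP//B3LYP-D3(BJ)/def2-SVP in the gas phase. The blind forecast of 17.0 kcal/mol for the barrier in electronic energy above the reactant at its lowest located minimum at ωB97M-V/def2-TZVP//B3LYP-D3(BJ)/def2-SVP in the gas phase was 6.4 kcal/mol too high.

From where do I count? The minimum at the reactant end of the path is a starting point of its own. Counted from there, the climb comes to a barrier of 10.6 kcal/mol in electronic energy above the minimum at the reactant end of the path at ωB97M-V/def2-TZVP//B3LYP-D3(BJ)/def2-SVP in the gas phase.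

Next I hold the structures still and change the method. Keeping the structures of the saddle point and of the minima on both sides as B3LYP-D3(BJ)/def2-SVP gave them, the barrier in electronic energy above the reactant at its lowest located minimum in the gas phase is 10.8 kcal/mol at B3LYP-D3(BJ)/def2-SVP, 10.0 kcal/mol at B3LYP-D3(BJ)/6-31G(d), 10.2 kcal/mol at PBE0-D3(BJ)/def2-TZVP and 10.6 kcal/mol at ωB97M-V/def2-TZVP. I take the shifts one at a time. In electronic energy in the gas phase, the change from B3LYP-D3(BJ)/def2-SVP to B3LYP-D3(BJ)/6-31G(d)//B3LYP-D3(BJ)/def2-SVP moves the barrier, counted from the reactant at its lowest located minimum, by 0.8 kcal/mol, which counts as about the same. I check the other one too: In electronic energy in the gas phase, the change from B3LYP-D3(BJ)/def2-SVP to PBE0-D3(BJ)/def2-TZVP//B3LYP-D3(BJ)/def2-SVP moves the barrier, counted from the reactant at its lowest located minimum, by 0.6 kcal/mol, which counts as about the same.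

The continuum media come last, and I go through them one by one. I begin here: going from the gas phase to a conductor-like polarizable continuum model of toluene at B3LYP-D3(BJ)/def2-SVP, in electronic energy, moves the barrier, counted from the reactant at its lowest located minimum, by 0.1 kcal/mol, which counts as about the same. The second model comes next: going from the gas phase to the SMD (solvation model based on density) continuum model of toluene at B3LYP-D3(BJ)/def2-SVP, in electronic energy, moves the barrier, counted from the reactant at its lowest located minimum, by 0.2 kcal/mol, which counts as about the same. Then I switch solvent: going from the gas phase to a conductor-like polarizable continuum model of acetonitrile at B3LYP-D3(BJ)/def2-SVP, in electronic energy, moves the barrier, counted from the reactant at its lowest located minimum, by 0.2 kcal/mol, which counts as about the same. One check remains: going from the gas phase to the SMD (solvation model based on density) continuum model of acetonitrile at B3LYP-D3(BJ)/def2-SVP, in electronic energy, moves the barrier, counted from the reactant at its lowest located minimum, by 0.5 kcal/mol, which counts as about the same.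

Where does the step lead? The path has a -0.3 kcal/mol reaction energy in electronic energy between the minima at the two ends of the path at B3LYP-D3(BJ)/def2-SVP in the gas phase. It also has a 0.0 kcal/mol reaction energy in electronic energy between the minima at the two ends of the path at ωB97M-V/def2-TZVP//B3LYP-D3(BJ)/def2-SVP in the gas phase. The two sides show a 0.0 kcal/mol reaction energy in electronic energy between the separate, relaxed molecules of the two sides at ωB97M-V/def2-TZVP//B3LYP-D3(BJ)/def2-SVP in the gas phase. The blind forecast of -1.0 kcal/mol for the reaction energy in electronic energy between the separate, relaxed molecules of the two sides at ωB97M-V/def2-TZVP//B3LYP-D3(BJ)/def2-SVP in the gas phase was 1.0 kcal/mol too low, which counts as a hit.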